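What do the two paths have in common? Before any number, a sceptic settles what can be read from the drawings. Both paths start from the same pair of molecules, `[CH:9]#[N+:7][NH-:6]` and `COC(=O)[CH:5]=[C:2](C)C`. The nitrogen-bearing molecule is a chain of three heavy atoms, C9, N7 and N6, with a positive formal charge on N7 and a negative one on N6. The other molecule carries a double bond between C5 and C2. C5 holds the ester group and one hydrogen, and C2 holds two methyl groups. C9 and N6 are the ends of the chain, C5 and C2 the ends of the double bond. Each path forms two bonds between these ends. On either path, C5-C2 drops to a single bond, and C9-N7 goes from the triple bond drawn to a double bond. Each drawn product is a ring of five atoms with one carbon-nitrogen double bond, and the two products hold the same atoms in a different order.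

What differs is which end meets which. The methoxycarbonyl-bearing carbon at carbon path runs `[CH:9]#[N+:7][NH-:6].COC(=O)[CH:5]=[C:2](C)C>>COC(=O)[C@@H:5]1[CH:9]=[N:7][NH:6][C:2]1(C)C`: C9-C5 and N6-C2 are the new bonds, and the ester-bearing C5 ends up bonded to C9. The methoxycarbonyl-bearing carbon at nitrogen path runs `[CH:9]#[N+:7][NH-:6].COC(=O)[CH:5]=[C:2](C)C>>COC(=O)[C@@H:5]1[NH:6][N:7]=[CH:9][C:2]1(C)C`: C9-C2 and N6-C5 are the new bonds, and C5 ends up bonded to N6.

The drawings leave the real questions open. How far have the new bonds come when each path reaches its transition state? How high does each transition state stand? And what, if anything, tells the two transition states apart? In both, the calculation has the reacting atoms in a ring of five atoms, with the ester carbonyl group s-cis to the C5-C2 double bond.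

To follow the bonds, one needs a yardstick: the bond orders are of Wiberg's kind, in the IAO basis and the charges are IAO charges, at B3LYP-D3(BJ)/def2-SVP. How much of each new bond is there? C9-C5 has covered 24% of the way to its product bond order at the transition state of the methoxycarbonyl-bearing carbon at carbon path, and N6-C2 has covered 26% of the way to its product bond order. The rival pair comes next. C9-C2 has covered 32% of the way to its product bond order at the transition state of the methoxycarbonyl-bearing carbon at nitrogen path, and N6-C5 has covered 19% of the way to its product bond order.

Bond progress is one thing, height another, and the height has to be known on its own terms. For all that comes now, barriers are counted from the separated molecules; unless something else is named they are given in electronic energy, in the gas phase, at ωB97M-V/def2-TZVP//B3LYP-D3(BJ)/def2-SVP. With both paths on that footing, going from the methoxycarbonyl-bearing carbon at carbon path to the methoxycarbonyl-bearing carbon at nitrogen path raises the barrier in electronic energy above the separated molecules at ωB97M-V/def2-TZVP//B3LYP-D3(BJ)/def2-SVP in the gas phase by 1.5 kcal/mol, from 7.0 kcal/mol to 8.5 kcal/mol. In the calculation, the methoxycarbonyl-bearing carbon at carbon path is favoured over the methoxycarbonyl-bearing carbon at nitrogen path, of the paths computed.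

A gap alone says little, and the sceptic goes on asking what can be compared at the two saddle points. Where on its course does each path have its transition state? The transition state is early in both paths. Does one new bond get there ahead of its partner on the methoxycarbonyl-bearing carbon at carbon path? N6-C2 and C9-C5 are about equally far along at the transition state of the methoxycarbonyl-bearing carbon at carbon path.

Then the atoms. Does the charge on C9 differ from one path to the other? The charge on C9 at the transition state of the methoxycarbonyl-bearing carbon at carbon path, -0.12 e, and that at the transition state of the methoxycarbonyl-bearing carbon at nitrogen path, -0.12 e, are about the same. What of N6, C5 and C2? The calculation has N6 with a charge of -0.36 e at the transition state of the methoxycarbonyl-bearing carbon at carbon path, C5 with a charge of -0.24 e and C2 with a charge of 0.09 e. Across the fork, the optimised structure has N6 with a charge of -0.34 e at the transition state of the methoxycarbonyl-bearing carbon at nitrogen path, C5 with a charge of -0.22 e and C2 with a charge of 0.06 e.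

What about the two rings at the end of each path? The reaction energy in electronic energy between the separate, relaxed molecules of the two sides at ωB97M-V/def2-TZVP//B3LYP-D3(BJ)/def2-SVP in the gas phase on the methoxycarbonyl-bearing carbon at carbon path, -65.8 kcal/mol, is lower than that on the methoxycarbonyl-bearing carbon at nitrogen path, -64.0 kcal/mol.

One check remains, on the method that produced the geometries. The barrier in electronic energy above the separated molecules at B3LYP-D3(BJ)/def2-SVP in the gas phase on the methoxycarbonyl-bearing carbon at carbon path, 3.9 kcal/mol, and that on the methoxycarbonyl-bearing carbon at nitrogen path, 4.9 kcal/mol, are about the same.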